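`C=CC[N:3]=[N+:4]=[N-:8].COC(=O)OC[C:9]#[CH:2]`

The bonds to be made are N3-C2 and N8-C9, absent on the left of `C=CC[N:3]=[N+:4]=[N-:8].COC(=O)OC[C:9]#[CH:2]>>C=CC[n:3]1[n:4][n:8][c:9](COC(=O)OC)[cH:2]1` and present on the right. As drawn, from left to right, this step is a 1,3-dipolar cycloaddition of an azide to an alkyne. The left side holds two separate molecules. One is allyl azide, `C=CC[N:3]=[N+:4]=[N-:8]`, a chain of three nitrogens: N3 is bonded to the methylene end of the allyl group, N4 carries a formal positive charge, and the terminal N8 carries a formal negative charge. N4-N8 is drawn as a double bond. The other is `[CH:2]#[C:9]COC(=O)OC`, a terminal alkyne: C2 bears a hydrogen, and C9 bears a methylene group whose oxygen belongs to the methyl carbonate group. C2-C9 is drawn as a triple bond. The right side holds one molecule, `C=CC[n:3]1[cH:2][c:9](COC(=O)OC)[n:8][n:4]1`, with a five-membered ring of three nitrogens and two carbons and with no formal charges. In this ring the new bond N3-C2 joins the allyl-bearing nitrogen to the hydrogen-bearing carbon, and the new bond N8-C9 joins the terminal nitrogen of the azide to the carbon that bears the carbonate side chain. No bond is drawn as broken: C2-C9 and N4-N8 both stand on the right as ring bonds.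
Reaction energies are differences between the separate, relaxed molecules of the two sides; all energies are electronic energies in the gas phase; the geometries come from B3LYP-D3(BJ)/def2-SVP and stay the same at both levels. At B3LYP-D3(BJ)/def2-SVP this step's reaction energy is -79.7 kcal/mol; at B3LYP-D3(BJ)/def2-TZVP it is -71.1 kcal/mol; that is a shift of +8.6 kcal/mol. Within the class, over 427 counted steps, shifts run from +7.1 kcal/mol to +9.3 kcal/mol in eight cases of ten, with a median of +8.2 kcal/mol; this step is among those counted and lies inside that span. For a further step in this class, the class's rule gives that step's reaction energy at B3LYP-D3(BJ)/def2-TZVP as the one at B3LYP-D3(BJ)/def2-SVP plus 8.2 kcal/mol, usually to within 1.1 kcal/mol (how far that span reaches from its median); what the margin covers is the shift's spread among the counted steps, not the error of either level. For this step the rule yields -79.7 kcal/mol plus 8.2 kcal/mol, that is -71.5 kcal/mol; the value computed at B3LYP-D3(BJ)/def2-TZVP is -71.1 kcal/mol; the two values lie 0.4 kcal/mol apart, inside the margin.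

How often such an estimate holds was counted on some computed cases of the class; for further cases it may hold less often.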